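Consider the reaction `C[CH:8]=[C:3](O)O.C=[CH:9][O:7]C>>C=[CH:9][CH:8](C)[C:3](O)(O)[O:7]C`. How high is the barrier, and what kind of transition state does the step have? Give the answer in the following convention. The RGD1 data set gives the saddle point and the energies: electronic energies at B3LYP-D3/TZVP in the gas phase, each side as the set optimised it, each molecule on its own. Ours, on the set's geometries, are the bond orders (Wiberg, IAO basis) and the IAO charges, at B3LYP-D3(BJ)/def2-SVP. The set assigned the saddle point to this reaction with a trained classifier, and it reports no path followed from it at a DFT level.

Which bonds change? In the reactants, C8 and C3 share a double bond, and C3 bears two hydroxyl groups; in the other molecule, O7 sits between a methyl group and the vinyl carbon C9. In the product, C9 is bonded to C8, and O7 with its methyl group is bonded to C3. So C9-C8 forms, O7-C3 forms, C9-O7 breaks, and C3-C8 drops to a single bond.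

What shape does the saddle point have? The reacting atoms C9, C8, C3 and O7 form a ring of four atoms.

How far has each bond come there? On the carbon-carbon bond, C9-C8 stands at 84% of its change in bond order at the transition state. On the two bonds to oxygen: O7-C3 stands at 21% of its change in bond order, and C9-O7 stands at 44% of its change in bond order. Between the two forming bonds, C9-C8 is further along than O7-C3 at the transition state.

Where does that place the saddle point as a whole? In the calculation, on average the three forming and breaking bonds stand at 50% of their change in bond order at the transition state, and this is a central transition state.

How high is the climb? The computed result is a barrier above the separate reactants that comes to 50.7 kcal/mol.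

What does the product side look like in energy? The step has a -27.5 kcal/mol reaction energy. The way back has a reverse barrier above the product that comes to 78.3 kcal/mol.

The answer: a barrier of 50.7 kcal/mol above the separate reactants at B3LYP-D3/TZVP; a central transition state.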